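In `CCO[C:8]1=[CH:5][C@@H:7](c2ccccc2)[S:6](=O)(=O)[CH2:1]1>>CCO[C:8](/[CH:5]=[CH:7]/c1ccccc1)=[CH2:1].O=[S:6]=O` the bonds C7-S6 and C1-S6 have to break. C7-C5 rises to a double bond, C8-C1 rises to a double bond and C5-C8 drops to a single bond. No pair of atoms gains a bond where it had none: every carbon-carbon link of the product is already present in the reactant.

What does the reactant look like? The reactant `CCO[C:8]1=[CH:5][C@@H:7](c2ccccc2)[S:6](=O)(=O)[CH2:1]1` is a five-membered ring built from four carbons and one sulfur. S6 carries two oxygens and is joined to C1 and C7. C1 is a methylene group. C7 bears a hydrogen and a phenyl group, and it is a stereocentre. C5 bears one hydrogen and is joined to C8 by the ring double bond. C8 carries the ethoxy group and is also bonded to C1.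

What leaves the ring? S6 keeps both its oxygens and departs as `O=S=O`, sulfur dioxide. It takes no carbon with it.

What stays behind? The four carbons stay in one open chain, in the order C1, C8, C5, C7, and this chain is the diene `[CH2:1]=[C:8](/[CH:5]=[CH:7]/c1ccccc1)OCC`. C1 is now a methylene end, double-bonded to C8. C8 keeps the ethoxy group and is joined to C5 by a single bond. C5 is double-bonded to C7, and C7 still holds the phenyl group. The new double bond at C7 is drawn trans, with C8 and the phenyl group on opposite sides. C7 is no stereocentre in the diene. One ring has become two molecules.

What does it cost to take S6 out of the ring?

Energies are electronic, at B3LYP-D3(BJ)/def2-SVP; the barrier is counted from the minimum at the reactant end of the path; each number in a solvent rests on single points at the gas-phase geometries and is set against the gas phase; 0.5 kcal/mol or less counts as about the same. The calculation finds a barrier of 12.4 kcal/mol in the gas phase for the departure of S6 from the ring.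

In the conductor-like model acetonitrile lowers the barrier by 0.5 kcal/mol and toluene lowers it by 0.2 kcal/mol: both count as about the same as in the gas phase. In SMD acetonitrile lowers the barrier by 0.5 kcal/mol and toluene lowers it by 0.3 kcal/mol: both count as about the same as in the gas phase. The conductor-like model and SMD lie within 0.5 kcal/mol of each other in the barrier, for each solvent.

The charges are IAO charges. The labelled atoms are the ring atoms as drawn, C1, C5, C7, C8 and S6; at them C7-S6 and C1-S6 break, C7-C5 rises to a double bond, C8-C1 rises to a double bond and C5-C8 drops to a single bond. The labelled atoms bear 0.49 e less charge, whatever its sign, at the transition state than at the reactant end of the path. Take 100 steps computed alike whose labelled atoms bear over 0.10 e less charge, signs aside, at the transition state: acetonitrile in the conductor-like model lowers the barrier in 31 of them, leaves it about the same in 35 and raises it in 34; this step is among the 35 with about the same barrier; in SMD acetonitrile leaves this step's barrier about the same. This step's gas-phase barrier is better taken from ωB97M-V/def2-TZVP, which on the same geometries gives 25.7 kcal/mol.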